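`[CH:9]#[N+:2][O-:6].CO/[CH:7]=[CH:8]/C=O>>CO[C@@H:7]1[CH:9]=[N:2][O:6][C@H:8]1C=O`

`[CH:9]#[N+:2][O-:6].O=C/[CH:8]=[CH:7]/c1ccco1>>O=C[C@H:8]1[O:6][N:2]=[CH:9][C@@H:7]1c1ccco1`

As drawn, from left to right, either reaction is a 1,3-dipolar cycloaddition of a nitrile oxide to an alkene.

In the methoxy member and the 2-furyl member alike, one molecule is the same nitrile oxide, with a hydrogen on C9, a triple bond between C9 and N2, a formal positive charge on N2 and a formal negative charge on O6. In both, the other molecule is an unsaturated aldehyde: C7 and C8 are joined by a double bond, and C8 carries the formyl group. The changes as drawn are also shared. The C9-C7 bond forms and the O6-C8 bond forms, in the same step. C7-C8 drops to a single bond, and C9-N2 drops from a triple to a double bond. No bond breaks as drawn. The one group that is changed sits on C7, an atom at which a new bond forms. In the methoxy member it is a methoxy group, attached to C7 through its oxygen; in the 2-furyl member it is a furan ring, attached to C7 through the ring carbon next to the ring oxygen. Each product is a five-membered ring of C7, C9, N2, O6 and C8, with a double bond between C9 and N2, the formyl group on C8 and the varied group on C7.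

Gaps of 1.0 kcal/mol or less are left uncalled; the numbers compared are electronic energies in the gas phase; a barrier means, for both members, the height above the separated molecules; one set of geometries, from B3LYP-D3(BJ)/def2-SVP, serves both levels.

The methoxy member comes to a barrier of 19.6 kcal/mol at B3LYP/def2-SVP, the 2-furyl member to one of 17.9 kcal/mol: the 2-furyl member has the lower one, by 1.7 kcal/mol.

The barriers at B3LYP-D3(BJ)/def2-SVP are 13.8 kcal/mol for the methoxy member and 11.7 kcal/mol for the 2-furyl member: the 2-furyl member has the lower one, by 2.1 kcal/mol.

Going from B3LYP/def2-SVP to B3LYP-D3(BJ)/def2-SVP, the barrier of the methoxy member moves by -5.8 kcal/mol, that of the 2-furyl member by -6.2 kcal/mol; the gap between the two, counted as the 2-furyl member's barrier less the methoxy member's, changes from -1.7 kcal/mol to -2.1 kcal/mol, by 0.4 kcal/mol.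

Over 781 counted pairs, made of 884 reactions of this class, a gap moves by 0.5 kcal/mol in the median where a barrier moves by 7.6 kcal/mol (sizes alone), and by 1.2 kcal/mol or less in eight pairs of ten; 420 of the pairs have a gap that is called at B3LYP/def2-SVP: at B3LYP-D3(BJ)/def2-SVP the order is kept in 353 of these, turned round in 8 and too close to call in 59; this pair is one of those counted.

If a further pair of this class is in question, the gap at B3LYP-D3(BJ)/def2-SVP is estimated as the gap at B3LYP/def2-SVP, plus or minus 1.2 kcal/mol in eight cases of ten; a single barrier is another matter: its median move, 7.6 kcal/mol, is at least twice the gap's, 0.5 kcal/mol; these numbers are on the change of level alone, not on how true either level is.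

Here the gap moves by 0.4 kcal/mol and so lies within the 1.2 kcal/mol that eight of ten keep; and the order stands: the lower barrier is the 2-furyl member's at B3LYP/def2-SVP and at B3LYP-D3(BJ)/def2-SVP.

How often such an estimate holds was counted on some computed cases of the class; for further cases it may hold less often.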